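`Fc1ccc2oc(-n3c4c(n[c:3]3[O-:2])CCCC4)nc2c1.C=C[CH2:7][Br:4]`

O2-C7 and C7-Br4 are the two bonds I look at on this drawing: `Fc1ccc2oc(-n3c4c(n[c:3]3[O-:2])CCCC4)nc2c1.C=C[CH2:7][Br:4]>>C=C[CH2:7][O:2][c:3]1nc2c(n1-c1nc3cc(F)ccc3o1)CCCC2.[Br-:4]`. O2-C7 forms and C7-Br4 breaks. As drawn, the step is a halide displacement at carbon by an aryloxide.

Next I check what is attached to those atoms. O2 is the anionic oxygen of the substrate, bonded to C3, and C3 is a ring carbon flanked by the two ring nitrogens. One of those nitrogens carries a fused two-ring group holding oxygen, nitrogen and fluorine. That five-membered ring is fused to a six-membered ring with four methylene groups. In the allyl bromide, C7 is a methylene carbon with Br4 on one side and the vinyl group on the other. On the right of the drawing, Br4 stands alone as bromide and O2 carries the allyl group.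

The drawing tells me nothing about how high the barrier is, so the questions are plain ones. How far apart are the reacting atoms at the transition state? How far has each bond changed there? Does O2-C3 take part? Which partner gives up electrons?

Distances come first. In the allyl bromide the calculation gives C7-Br4 of length 1.98 Å at the path's start. The transition state shows O2-C7 at 1.99 Å and C7-Br4 at 2.54 Å in the transition structure. The optimised product has O2-C7 at 1.45 Å at the path's product end.

Distances alone leave the bonding open. Here GFN2-xTB gave the Wiberg bond orders and the charges. The two bonds in play show a bond order of 0.32 for O2-C7 in the transition structure and a bond order of 0.42 for C7-Br4. What about O2-C3, drawn as a single bond on both sides? That bond has a bond order of 1.36 for O2-C3.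

Now the electrons, and which way they go between the partners. The substrate has given up charge at the saddle point, and the allyl bromide has taken up charge at the saddle point.

What I need for planning is the cost: how high is the barrier, and where do the products stand? Structures and energies were taken from a neural network potential, OrbMol v2. For the energies, barriers start from the isolated molecules, as gas-phase free energy (low modes after Grimme, 298 K, 1 atm), except where stated. The step needs a 17.8 kcal/mol barrier. On where the step finishes, the calculation yields a reaction energy of 2.4 kcal/mol between the isolated, relaxed molecules of the two sides. The path was followed from one initial conformer. The potential stands in for ωB97M-V in def2-TZVPD. The uphill reaction energy belongs to the gas phase, where nothing solvates the small halide ion; in a polar solvent such an alkylation as a rule runs downhill.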